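The propanoyl member: `[N-:5]=[N+:3]=[O:8].CCC(=O)/[CH:4]=[CH:7]\C>>CCC(=O)[C@@H:4]1[O:8][N:3]=[N:5][C@@H:7]1C`. The cyanomethyl member: `[N-:5]=[N+:3]=[O:8].C/[CH:7]=[CH:4]\CC#N>>C[C@@H:7]1[N:5]=[N:3][O:8][C@@H:4]1CC#N`.

As drawn, from left to right, either reaction is a 1,3-dipolar cycloaddition of nitrous oxide to an alkene.

Nitrous oxide is the same molecule in both reactions: a chain of three atoms, N5, N3 and O8, with N3 in the middle, drawn with a positive charge on N3 and a negative charge on N5. The alkene partner in both has its double bond between C4 and C7, drawn cis, and C7 bears a methyl group. In both reactions, two bonds form: O8-C4 and N5-C7. As drawn, no bond breaks: O8-N3 drops to a single bond, and C4-C7 drops to a single bond. The one change lies on C4, an atom that gains a bond. In the propanoyl member, C4 carries the propanoyl group, whose carbonyl carbon is bonded directly to C4 and bears an ethyl group. In the cyanomethyl member, C4 carries the cyanomethyl group, a methylene carbon that is bonded to C4 and bears the cyano group. Each product is a ring of five atoms, O8, N3, N5, C7 and C4, with a double bond between N3 and N5, the methyl group on C7 and the member's own group on C4.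

The level and the medium stay the same throughout: B3LYP-D3(BJ)/def2-SVP, in the gas phase; gaps of 1.0 kcal/mol or less are left uncalled; both kinds of energy rest on the geometries computed at B3LYP-D3(BJ)/def2-SVP, and the harmonic frequencies are computed there too; a barrier means, for both members, the height above the separated molecules; the free energies are for 298.15 K, each molecule taken as an ideal gas at 1 atm; two freely moving molecules have become one body at the saddle point, which trades translation and rotation for vibration, and the free energy counts this trade where the electronic energy does not. In electronic energy, the propanoyl member has a barrier of 24.5 kcal/mol and the cyanomethyl member one of 23.3 kcal/mol: the cyanomethyl member has the lower barrier, by 1.2 kcal/mol. For the propanoyl member the barrier in free energy is 36.7 kcal/mol, for the cyanomethyl member it is 35.7 kcal/mol; at 1.0 kcal/mol apart the two are too close to call. The barriers move by +12.2 kcal/mol for the propanoyl member and by +12.4 kcal/mol for the cyanomethyl member between electronic energy and free energy; taken as the cyanomethyl member's barrier less the propanoyl member's, the gap is -1.2 kcal/mol in electronic energy and -1.0 kcal/mol in free energy, a move of 0.2 kcal/mol. For the 214 pairs counted in this class, which 201 reactions make up, by size, the median move is 12.1 kcal/mol for a barrier and 0.3 kcal/mol for a gap, and eight gaps of ten move by 0.7 kcal/mol or less; 120 of the pairs have a gap that is called in electronic energy: in free energy the order is kept in 103 of these, turned round in none and too close to call in 17; the count takes in this pair too. Turning to a further pair of the class, the gap in free energy is usually found within 0.7 kcal/mol of the gap in electronic energy; the barriers themselves move at least twice as far: 12.1 kcal/mol in the median against 0.3 kcal/mol; these numbers leave aside how near the harmonic treatment comes to the truth. Worked on this pair: a move of 0.2 kcal/mol, within the allowance of 0.7 kcal/mol; the order of the two is called in electronic energy and too close to call in free energy.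

How often such an estimate holds was counted on some computed cases of the class; for further cases it may hold less often.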